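Notes to self on this azide and this alkene. Start at the reactant end, where every bond still stands as drawn on the left: `CS(=O)(=O)[N:9]=[N+:1]=[N-:7].C1CC[C:2](=[CH2:4])C1>>CS(=O)(=O)[N:9]1[N:1]=[N:7][CH2:4][C:2]12CCCC2`. The azide chain runs N9, N1, N7. N9 carries the methylsulfonyl group and is double-bonded to N1. N1 holds the formal plus charge and N7 the formal minus charge, and N7 is the terminal atom of the chain. The other partner is a five-membered carbon ring with an exocyclic double bond, C2-C4: C2 is the ring atom and C4 is the methylene end. As drawn, from left to right, this step is a 1,3-dipolar cycloaddition of an azide to an alkene.

Now the drawing, read bond by bond. Two bonds form, N9-C2 and N7-C4. N9-C2 joins the sulfonyl-bearing nitrogen to the ring carbon. N7-C4 joins the terminal nitrogen to the methylene end. C2-C4 drops to a single bond, and N9-N1 drops to a single bond. On the right stands a new five-membered ring, and C2 is the spiro atom shared by both rings. The members of the new ring are N9, N1, N7, C4 and C2.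

Conventions, for when I reread this: unless something else is named, barriers are counted from the complex of the two partners and given in electronic energy, in the gas phase, at B3LYP-D3(BJ)/def2-SVP. Also, bond orders are Wiberg bond orders in the IAO basis.

The pairs to watch are N9 with C2 and N7 with C4: the point at 1% of the stretch of the path in which the bonds change has an electronic energy at B3LYP-D3(BJ)/def2-SVP in the gas phase of 10.2 kcal/mol above the complex of the two partners, with 2.62 Å for N9-C2 (bond order 0.04), 2.53 Å for N7-C4 (0.06).

Where does the transition state lie? The transition state is reached at 38% of the stretch of the path in which the bonds change. The calculation gives a barrier of 18.0 kcal/mol in electronic energy above the complex of the two partners at B3LYP-D3(BJ)/def2-SVP in the gas phase. Beside it stands a barrier of 22.3 kcal/mol in electronic energy above the complex of the two partners at ωB97M-V/def2-TZVP//B3LYP-D3(BJ)/def2-SVP in the gas phase.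

How far have the bond changes come at the transition state? Judged by how far the bond changes have come at the transition state, 35% on average (under 40% early, over 60% late), the transition state is early; the per cent of the stretch says where it lies on the way, which is another measure. Which of the two new bonds has come further there? At the transition state, N9-C2 is less advanced than N7-C4.

Do N9-C2 and N7-C4 change together or one after the other? Along the path N7-C4 changes before N9-C2. In numbers, N7-C4 reaches half of its change at 42% of the stretch of the path in which the bonds change, and N9-C2 reaches half of its change at 63% of that stretch. Along the path the bonds change in one stage.

Then the same two pairs again, N9 with C2 and N7 with C4: the point at 76% of the stretch of the path in which the bonds change has an electronic energy at B3LYP-D3(BJ)/def2-SVP in the gas phase of 3.6 kcal/mol above the complex of the two partners, with 1.94 Å for N9-C2 (bond order 0.62), 1.53 Å for N7-C4 (0.93). The path goes on beyond the point at 76% of that stretch: the energy there is still 25.1 kcal/mol above the minimum at the product end of the path. For the step as a whole the calculation gives a reaction energy of -21.5 kcal/mol in electronic energy between the minima at the two ends of the path at B3LYP-D3(BJ)/def2-SVP in the gas phase.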